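`Fc1ccc([NH2+:6][BH3-:3])cc1.C/[CH:7]=[N:4]/C`

One position varies: the group on N6. Five groups are tried there: 4-fluorophenyl, phenyl, 2-fluorophenyl, 4-bromophenyl and 3-fluorophenyl. I write the molecules down in that order: `[BH3-][NH2+]c1ccc(F)cc1`, `[BH3-][NH2+]c1ccccc1`, `[BH3-][NH2+]c1ccccc1F`, `[BH3-][NH2+]c1ccc(Br)cc1` and `[BH3-][NH2+]c1cccc(F)c1`. Each one meets the same partner, `C/C=N/C`.

I need the step itself with labels. I take the phenyl member: `c1ccc([NH2+:6][BH3-:3])cc1.C/[CH:7]=[N:4]/C>>c1ccc([NH:6][BH2:3])cc1.C[CH2:7][NH:4]C`. Now I read the atoms. N6 carries the ring, two hydrogens and B3. B3 carries three hydrogens. One hydrogen from each atom moves: H6 from N6, H3 from B3. N6 bears a formal positive charge in the reactant and B3 a formal negative charge. In the product both are drawn neutral.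

I commit to the bond list. Two bonds form: H6-N4 and H3-C7. Two bonds break: H6-N6 and B3-H3. C7-N4 drops to a single bond. H6 ends on N4, and H3 ends on C7. All five members share this list, and the reacting atoms carry the same labels throughout.

So what differs? Only the ring on N6. The change never touches a reacting atom directly. I place each group in turn. The phenyl member has no halogen on its ring. The 2-fluorophenyl member has fluorine on the ring carbon next to the one bonded to N6. In the 3-fluorophenyl member, one ring carbon lies between the carbon bonded to N6 and the carbon bearing fluorine. The 4-fluorophenyl and 4-bromophenyl members have the halogen on the ring carbon opposite the one bonded to N6.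

That gives me two groupings as drawn. Three members carry fluorine, at three different places. Two members share the opposite place, with two different halogens. The phenyl member stands apart with no halogen.

Two questions are open. How high is each barrier? Which other quantity changes from member to member along with it?

I need a convention for the energies, and I fix it now: what follows is electronic energy at ωB97M-V/def2-TZVP on geometries from B3LYP-D3(BJ)/def2-SVP in the gas phase wherever nothing else is named, with each barrier counted from the separated molecules. I put the five side by side, in rising order of the barrier in electronic energy above the separated molecules at ωB97M-V/def2-TZVP//B3LYP-D3(BJ)/def2-SVP in the gas phase: the 2-fluorophenyl member, 8.0 kcal/mol, and the 3-fluorophenyl member, 8.5 kcal/mol, and the 4-bromophenyl member, 8.6 kcal/mol, about the same; the 4-fluorophenyl member, 9.9 kcal/mol, and the phenyl member, 10.2 kcal/mol, about the same. Between them lies a range of 2.2 kcal/mol between the lowest and the highest value of the barrier in electronic energy above the separated molecules at ωB97M-V/def2-TZVP//B3LYP-D3(BJ)/def2-SVP in the gas phase in the series.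

Next quantity: the energy of the whole step. Reactants and products are the same kinds of molecule in every member, and I want the value for each. For the overall reaction I get these values, in rising order of the reaction energy in electronic energy between the separate, relaxed molecules of the two sides at ωB97M-V/def2-TZVP//B3LYP-D3(BJ)/def2-SVP in the gas phase: the 2-fluorophenyl member, -29.9 kcal/mol, and the 3-fluorophenyl member, -29.9 kcal/mol, and the 4-bromophenyl member, -29.6 kcal/mol, and the 4-fluorophenyl member, -29.1 kcal/mol, and the phenyl member, -28.9 kcal/mol, about the same.

Now I turn to the bonds at the saddle point. By bond order is meant the Wiberg bond order in the IAO basis, at B3LYP-D3(BJ)/def2-SVP. How far has each bond come? I begin with the phenyl member and the hydrogen leaving N6. H6-N6 stands at 68% of its change in bond order at the transition state of the phenyl member, and H6-N4 stands at 65% of its change in bond order. Do the two bonds at H6 keep pace? At the transition state of the phenyl member, H6-N6 and H6-N4 are about equally far along.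

Now the hydrogen leaving boron in the same member. B3-H3 stands at 14% of its change in bond order at the transition state of the phenyl member, and H3-C7 stands at 11% of its change in bond order. Do the two bonds at H3 keep pace? At the transition state of the phenyl member, B3-H3 and H3-C7 are about equally far along. How do the two hydrogens compare? At the transition state of the phenyl member, H6-N6 is further along than H3-C7.

I put the same questions to the 3-fluorophenyl member. H6-N6 stands at 72% of its change in bond order at the transition state of the 3-fluorophenyl member, and H3-C7 stands at 9% of its change in bond order.

Where does each saddle point stand on the path? I go through the fluorine members with the group next to N6 and the group opposite it, along with the phenyl member. The transition state of the phenyl member is early, and the transition state of the 2-fluorophenyl member is early. The transition state of the 4-fluorophenyl member is early. Two members remain. The transition state of the 3-fluorophenyl member is central, and the transition state of the 4-bromophenyl member is central.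

Distances come next, one at a time. I start with H6-N6 and go through all five members. The optimised structures have H6-N6 at 1.56 Å at the transition state of the 4-fluorophenyl member and H6-N6 at 1.55 Å at the transition state of the phenyl member. For the remaining members I note H6-N6 at 1.59 Å at the transition state of the 2-fluorophenyl member, H6-N6 at 1.61 Å at the transition state of the 4-bromophenyl member and H6-N6 at 1.61 Å at the transition state of the 3-fluorophenyl member.

Does the barrier go along with the H6-N6 distance?

Among the five members, in every pair that differs in both, the lower barrier in electronic energy above the separated molecules at ωB97M-V/def2-TZVP//B3LYP-D3(BJ)/def2-SVP in the gas phase goes with the longer H6-N6 distance at the transition state; in one further pair the barrier differs though that distance does not.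

The next distance on my list is H3-C7. I line up the five members, in rising order of the length of H3-C7 at the transition state: the 4-fluorophenyl member, 2.06 Å, and the phenyl member, 2.07 Å, about the same; the 2-fluorophenyl member, 2.11 Å, and the 3-fluorophenyl member, 2.12 Å, and the 4-bromophenyl member, 2.12 Å, about the same.

Does the barrier go along with this distance?

Among the five members, in every pair that differs in both, the lower barrier in electronic energy above the separated molecules at ωB97M-V/def2-TZVP//B3LYP-D3(BJ)/def2-SVP in the gas phase goes with the longer H3-C7 distance at the transition state.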